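A: Take the reactant end of the path, the bicyclic molecule on the left of this reaction: `C[C:3]1=[C:11](C(F)(F)F)[C@H:1]2[O:7][C:6](=O)[C@:5]1(F)[CH:10]=[CH:8]2>>O=[C:6]=[O:7].C[c:3]1[c:5](F)[cH:10][cH:8][cH:1][c:11]1C(F)(F)F`.

B: Read me the left side. What joins what?

A: C1 and C5 are the two bridgeheads. C1 carries a hydrogen and C5 a fluorine. Three bridges of two atoms each run between them. O7 and C6 form one, and C6 also carries a carbonyl oxygen. C3 and C11 form another, joined by a double bond, with a methyl group on C3 and a trifluoromethyl group on C11. C10 and C8 form the third, also joined by a double bond, and each of them carries a hydrogen.

B: And the right side?

A: Two molecules. One is carbon dioxide, which holds C6, O7 and the carbonyl oxygen. The other is a six-membered carbon ring. Its atoms are C1, C11, C3, C5, C10 and C8, with the fluorine on C5, the methyl group on C3 and the trifluoromethyl group on C11.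

A: The step drawn here, read from left to right, is a retro-Diels-Alder loss of carbon dioxide from the bicyclic adduct of a 2-pyrone and an alkyne.

B: Which bonds have to go?

A: C5-C6 breaks and C1-O7 breaks. These two bonds tie the bridge of O7 and C6 to the bridgeheads, so with both gone that bridge leaves as carbon dioxide.

B: In what terms do we follow them?

A: Barriers are counted from the minimum at the reactant end of the path; unless something else is named they are given in electronic energy, in the gas phase, at B3LYP-D3(BJ)/def2-SVP. Also, by bond order is meant the Wiberg bond order in the IAO basis. Along the path the bonds change in one stage.

B: Where does the transition state lie?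

A: The transition state lies at 35% of the stretch of the path in which the bonds change.

B: What do C5-C6 and C1-O7 look like at that point?

A: 35% into the stretch of the path in which the bonds change, the electronic energy at B3LYP-D3(BJ)/def2-SVP in the gas phase stands at 13.9 kcal/mol above the minimum at the reactant end of the path; C5-C6 is 1.78 Å long (bond order 0.60), C1-O7 is 1.89 Å long (0.47).

B: How high is the barrier?

A: The calculation gives a barrier of 13.9 kcal/mol in electronic energy above the minimum at the reactant end of the path at B3LYP-D3(BJ)/def2-SVP in the gas phase. Beside it stands a barrier of 18.4 kcal/mol in electronic energy above the minimum at the reactant end of the path at ωB97M-V/def2-TZVP//B3LYP-D3(BJ)/def2-SVP in the gas phase.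

B: How far have the bond changes come at the transition state?

A: Judged by how far the bond changes have come at the transition state, 39% on average (under 40% early, over 60% late), the transition state is early; the per cent of the stretch says where it lies on the way, which is another measure.

B: What are the lengths of C5-C6 and C1-O7 towards the product side?

A: 98% into the stretch of the path in which the bonds change, the electronic energy at B3LYP-D3(BJ)/def2-SVP in the gas phase stands at 25.6 kcal/mol below the minimum at the reactant end of the path; C5-C6 is 2.37 Å long (bond order 0.07), C1-O7 is 2.34 Å long (0.03). The point at 98% of that stretch is not the path's end: its energy stands 29.5 kcal/mol above the minimum at the product end of the path. The step has a -55.1 kcal/mol reaction energy in electronic energy between the minima at the two ends of the path at B3LYP-D3(BJ)/def2-SVP in the gas phase.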